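The bonds to make in `C[N-:7][N+:6]#[C:4]c1ccccc1.OC[C:8]#[CH:1]>>C[n:7]1[n:6][c:4](-c2ccccc2)[cH:1][c:8]1CO` are C4-C1 and N7-C8, and none has to be broken outright. As drawn, from left to right, this step is a 1,3-dipolar cycloaddition of a nitrile imine to an alkyne.

Start with the left-hand partner, a chain of three atoms: N7, N6 and C4. N7 carries the methyl group and the formal negative charge. N6 carries the formal positive charge and has no substituent of its own. C4 carries the phenyl ring and is joined to N6 by a triple bond as drawn. The second partner is a small alkyne with a triple bond between C1 and C8. C1 is the terminal carbon and keeps its hydrogen, and C8 carries the hydroxymethyl group. The hydroxyl group stays on that side chain on both sides of the arrow, and its oxygen takes no part in the bonds that are redrawn.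

On the right stands a five-membered ring with two neighbouring nitrogens. Going round it, the ring atoms are N7, N6, C4, C1 and C8. The two ends of the three-atom chain are now tied to the two alkyne carbons, so the methyl group and the hydroxymethyl group stand on neighbouring ring atoms. C4-N6 and C1-C8 are drawn as triple bonds on the left and as ring bonds on the right.

Now for the path itself, and for the terms used to follow it. Energies are given in electronic energy at B3LYP-D3(BJ)/def2-SVP in the gas phase and a barrier is counted from the complex of the two partners, unless something else is named. By bond order is meant the Wiberg bond order in the IAO basis.

Where does the transition state lie? The transition state is reached at 19% of the stretch of the path in which the bonds change. The atoms to look at there are C4 and C1, and N7 and C8: 19% into the stretch of the path in which the bonds change, the electronic energy at B3LYP-D3(BJ)/def2-SVP in the gas phase stands at 12.4 kcal/mol above the complex of the two partners; C4-C1 is 2.24 Å long (bond order 0.25), N7-C8 is 2.58 Å long (0.16).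

How high is the barrier to reach that point? The calculation finds a 12.4 kcal/mol barrier above the complex of the two partners, in electronic energy at B3LYP-D3(BJ)/def2-SVP in the gas phase. Next to it stands a 13.5 kcal/mol barrier above the complex of the two partners, in electronic energy at ωB97M-V/def2-TZVP//B3LYP-D3(BJ)/def2-SVP in the gas phase.

How far have the bond changes come at the transition state? Judged by how far the bond changes have come at the transition state, 16% on average (under 40% early, over 60% late), the transition state is early; the per cent of the stretch says where it lies on the way, which is another measure.

And do C4-C1 and N7-C8 change together or one after the other? Along the path C4-C1 changes before N7-C8. C4-C1 has made half of its change by 39% of the stretch of the path in which the bonds change, and N7-C8 has made half of its change by 56% of that stretch. Along the path the bonds change in one stage.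

How do C4-C1 and N7-C8 stand at a point close to the end of that stretch? 98% into the stretch of the path in which the bonds change, the electronic energy at B3LYP-D3(BJ)/def2-SVP in the gas phase stands at 85.5 kcal/mol below the complex of the two partners; C4-C1 is 1.45 Å long (bond order 1.24), N7-C8 is 1.42 Å long (1.16). The path goes on beyond the point at 98% of that stretch: the energy there is still 15.4 kcal/mol above the minimum at the product end of the path. The step as a whole comes out with a reaction energy that comes to -100.9 kcal/mol between the minima at the two ends of the path, in electronic energy at B3LYP-D3(BJ)/def2-SVP in the gas phase.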